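`COC(=O)[C:1](C#N)=[N+:6]=[N-:7].C1[CH:8]=[CH:2]1`

Seeing the ester group and the cyano group both on C1, the forecaster thought first of an empty orbital on the diazo partner. The forecaster reasoned that these two groups should make C1 electrophilic. It reasoned that the filled orbital of the ring alkene would meet that empty orbital mainly at C1. From this the forecaster inferred that the carbon-carbon contact should be the more developed of the two new contacts, and that the nitrogen-carbon contact should still be the longer one at the saddle point. The forecaster argued that the three-membered alkene would be an unusually willing partner, so that the step should be strongly downhill. It reasoned that counting from the complex should spare part of the cost of bringing the molecules together, so that the climb would be an easy one. With a downhill step and long forming bonds, the transition state was expected to come early.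

What has to be known before any of this can be tested? To begin with, who is who: partner A is `COC(=O)[C:1](C#N)=[N+:6]=[N-:7]`, which bears C1, N6 and N7, and partner B is `[CH:2]1=[CH:8]C1`, which bears C2 and C8. The drawn structures say the rest of the bookkeeping. C1-C8 forms and N7-C2 forms, and with N6 between C1 and N7 a five-membered ring closes onto the three-membered one.

Where do the two contacts stand at the saddle point? On the carbon side, the optimised structure has C1-C8 measuring 2.32 Å at the transition state. The forecast of 2.25 Å for C1-C8 came out 0.07 Å too short, which counts as a hit. On the nitrogen side it has N7-C2 measuring 2.22 Å. As to that second distance, the forecast of 2.50 Å for N7-C2 came out 0.28 Å too long. The guess that the nitrogen-carbon contact would be the longer of the two did not hold.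

A distance alone says nothing about how much bonding is there, and a measure has to be agreed on. Throughout, bond orders are Wiberg bond orders in the IAO basis and charges are IAO charges, at B3LYP-D3(BJ)/def2-SVP. By that measure the bond order of C1-C8 at the transition state, 0.26, and that of N7-C2, 0.29, are about the same. Is the motion over the saddle point shared in the same way? The vibrational analysis yields a single imaginary frequency of 454i cm-1, and within it C1-C8 makes up 53% of the stretching of the two forming bonds in the imaginary mode. How far along the whole change is this point? In the calculation, on average the two forming bonds stand at 27% of their change in bond order at the transition state. On the position of the saddle point, the blind forecast that the transition state would be early holds: the saddle point is early.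

What does it cost to bring each molecule into that shape? A convention for the energies is needed here: energies are given in free energy (harmonic, 1 M) at ωB97M-V/def2-TZVP//B3LYP-D3(BJ)/def2-SVP in the gas phase, unless something else is named, and a barrier is counted from the complex of the two partners. The decomposition states that the 18.6 kcal/mol of electronic energy to distort partner A, the 6.0 kcal/mol of electronic energy to distort partner B and the electronic interaction energy of -15.0 kcal/mol between them add up to the barrier of 9.6 kcal/mol in electronic energy above the separated molecules at B3LYP-D3(BJ)/def2-SVP in the gas phase.

What lies on the other side of the saddle point? The path ends with a reaction energy of -42.3 kcal/mol in free energy (harmonic, 1 M) between the minima at the two ends of the path at ωB97M-V/def2-TZVP//B3LYP-D3(BJ)/def2-SVP in the gas phase.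

How high, then, is the climb from the complex? The computed answer is a 21.5 kcal/mol barrier in free energy (harmonic, 1 M) above the complex of the two partners at ωB97M-V/def2-TZVP//B3LYP-D3(BJ)/def2-SVP in the gas phase. The blind forecast of 13.0 kcal/mol for the barrier in free energy (harmonic, 1 M) above the complex of the two partners at ωB97M-V/def2-TZVP//B3LYP-D3(BJ)/def2-SVP in the gas phase came out 8.5 kcal/mol too low.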